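The question is what happens to the bonds in `Cl/[CH:8]=[CH:3]/[CH:2]=[O:4].CO[C:9]1=[CH:7]CCCC1>>CO[C@:9]12CCCC[C@H:7]1[C@H:8](Cl)[CH:3]=[CH:2][O:4]2`, in what sequence, and how high the barrier stands.

In the first partner, C8 carries the chlorine and is double-bonded to C3, while C3 is joined to C2, the carbon of the aldehyde group, whose oxygen is O4. In the second partner, C9 carries the methoxy group and sits in the ring, and its double-bond neighbour C7 carries a hydrogen. Two bonds form, C8-C7 and O4-C9, and these close a new ring. C8-C3 drops to a single bond, C2-O4 drops to a single bond, C7-C9 drops to a single bond, and C3-C2 rises to a double bond.

The step drawn here, read from left to right, is a hetero-Diels-Alder reaction of a heterodiene with an alkene. The group on the reacting carbon of the ring sits under the diene's two inner atoms, and the ring that holds the reacting double bond points away from them.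

The forecaster reasoned that C8 was the electron-poor end of the heterodiene and that C7 was the nucleophilic carbon of the dienophile. The forecaster reasoned that the chlorine on C8 should polarise the heterodiene toward that end. The forecaster expected C8-C7 to carry the main charge transfer and O4-C9 to lag, since the carbonyl oxygen should be a weak nucleophile. The forecaster concluded that the oxygen would collapse onto C9 on the same slope, so a single stage with one transition state should result. The forecaster judged that good frontier-orbital matching between the two partners should ease the barrier. The forecaster expected an early transition state because only one of the new bonds would be well formed there.

Unless something else is named, an energy here is an electronic energy at B3LYP-D3(BJ)/def2-SVP in the gas phase and a barrier is counted from the complex of the two partners. The charges are IAO charges and the bond orders are of Wiberg's kind, in the IAO basis.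

The pairs to watch along the path are C8 with C7 and O4 with C9. Once 25% of the stretch of the path in which the bonds change lies behind, the electronic energy at B3LYP-D3(BJ)/def2-SVP in the gas phase has come to 14.6 kcal/mol above the complex of the two partners; C8-C7 measures 2.10 Å (bond order 0.37), O4-C9 measures 2.64 Å (0.08).

Where does the transition state lie? The transition state comes at 33% of the stretch of the path in which the bonds change. The blind forecast that the transition state would be early holds: early or late is judged here by the bond orders: on average the two forming bonds have come 34% of their way at the transition state (early under 40%, late over 60%), which makes it early; the place on the way, in per cent of the stretch, is a second measure.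

The calculation finds a 19.6 kcal/mol barrier in electronic energy above the complex of the two partners at ωB97M-V/def2-TZVP//B3LYP-D3(BJ)/def2-SVP in the gas phase for this transition state. Beside it stands a 16.4 kcal/mol barrier in electronic energy above the complex of the two partners at B3LYP-D3(BJ)/def2-SVP in the gas phase. The blind forecast of 15.0 kcal/mol for the barrier in electronic energy above the complex of the two partners at B3LYP-D3(BJ)/def2-SVP in the gas phase lies 1.4 kcal/mol under the calculated value and counts as a hit.

Beyond the transition state, attention stays on C8-C7 and O4-C9. Once 49% of the stretch of the path in which the bonds change lies behind, the electronic energy at B3LYP-D3(BJ)/def2-SVP in the gas phase has come to 13.1 kcal/mol above the complex of the two partners; C8-C7 measures 1.66 Å (bond order 0.83), O4-C9 measures 2.44 Å (0.22).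

The path goes on beyond the point at 49% of that stretch: the energy there is still 41.9 kcal/mol above the minimum at the product end of the path. The step has a reaction energy of -28.8 kcal/mol in electronic energy between the minima at the two ends of the path at B3LYP-D3(BJ)/def2-SVP in the gas phase.

Do C8-C7 and O4-C9 change together or one after the other? The blind forecast that C8-C7 would change before O4-C9 along the path holds: along the path C8-C7 changes before O4-C9. The forecast that the path would run in one stage holds: along the path the bonds change in one stage.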